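`Fc1c(F)c(F)c([C:7]#[N+:2][CH2-:9])c(F)c1F.C1CC[C:8](=[O:3])C1`

The bonds to be made and broken lie at C7-C8, C9-O3 and C8-O3 in this reaction: `Fc1c(F)c(F)c([C:7]#[N+:2][CH2-:9])c(F)c1F.C1CC[C:8](=[O:3])C1>>Fc1c(F)c(F)c([C:7]2=[N:2][CH2:9][O:3][C:8]23CCCC3)c(F)c1F`.

The step drawn here, read from left to right, is a 1,3-dipolar cycloaddition of a nitrile ylide to a carbonyl group.

What are the two molecules on the left? One is the nitrile ylide, a chain of three atoms, C7, N2 and C9. A triple bond joins C7 to N2, N2 carries the positive formal charge, and C9 carries the negative one. The other is cyclopentanone, a five-membered ring of C8 and four methylene groups, with O3 doubly bonded to C8.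

What stands on the right? There is one molecule, and it has no formal charges. Its new five-membered ring runs through C7, N2, C9, O3 and C8 and closes back to C7. A double bond joins C7 to N2.

Which bonds are new, and which are gone? C7-C8 is a new bond, between the ylide carbon that bears the aryl ring and the carbonyl carbon. C9-O3 is a new bond, between the methylene end of the ylide and the carbonyl oxygen. C8-O3 drops to a single bond, and no drawn bond is lost outright.

What do the reacting atoms carry? C7 carries a pentafluorophenyl ring, with fluorine on each of the five ring carbons open to substitution. C9 carries two hydrogens. C8 carries the two methylene groups of the ketone ring, and on the product side it is a spiro atom shared by that ring and the new one.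

The two levels differ in how the energy is computed, not in the structures: the geometries are those of B3LYP-D3(BJ)/def2-SVP; the energies are electronic, in the gas phase; by reaction energy is meant the difference between the separate, relaxed molecules of the two sides.

This step's reaction energy is -50.1 kcal/mol at B3LYP-D3(BJ)/def2-SVP and -44.2 kcal/mol at B3LYP-D3(BJ)/def2-TZVP; the shift is +5.9 kcal/mol.

In this class, with 66 steps counted, the shift has a median of +5.1 kcal/mol, eight of ten from +3.9 kcal/mol to +7.3 kcal/mol; this step, not one of those counted, lies inside that span.

With a further step of this class in hand, the reaction energy at B3LYP-D3(BJ)/def2-TZVP is estimated as the one at B3LYP-D3(BJ)/def2-SVP plus 5.1 kcal/mol, give or take 2.2 kcal/mol, as far as that span reaches from the median; that margin is on the change of level alone.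

For this step the rule yields -50.1 kcal/mol plus 5.1 kcal/mol, that is -45.0 kcal/mol; the value computed at B3LYP-D3(BJ)/def2-TZVP is -44.2 kcal/mol, 0.8 kcal/mol away, inside the margin; without the median shift the two values lie 5.9 kcal/mol apart. On the same geometries the more reliable ωB97M-V/def2-TZVP gives this step a reaction energy of -56.1 kcal/mol.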